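How far along its path from reactant to product does the saddle point of `C[C:3]#[N+:4][N-:7]/[C:8](C)=[N:9]/c1cccc(F)c1>>C[c:3]1[n:4][n:7][c:8](C)[n:9]1-c1cccc(F)c1` lie, and where does that place this step among the others of its class?

The groups can be read off the drawing. C3 bears a methyl group and is joined by a triple bond to N4. N4 carries a formal positive charge, and its neighbour N7 carries a formal negative charge. N7 is singly bonded to C8, which bears another methyl group and is double-bonded to N9. N9 bears a phenyl ring with a single fluorine substituent, meta to the ring carbon attached to N9. The reactant is thus an open chain of five atoms, C3, N4, N7, C8 and N9, with a methyl group on C3 at one end and the fluorinated aryl group on N9 at the other.

As drawn, from left to right, this step is a ring closure of an N-imidoyl nitrile imine to a 4H-1,2,4-triazole.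

Setting the two sides against each other gives the account of the bonds. One bond forms: C3-N9 is the new bond, and it joins the two ends of the chain. The product is a five-membered ring of C3, N4, N7, C8 and N9, with three nitrogens and two carbons. No atom leaves the molecule, so reactant and product are isomers. The remaining bonds of the ring are already present in the reactant, and they are redrawn. Written with localised bonds, the product has a double bond at C3-N4, which is a triple bond in the reactant. N7-C8 rises to a double bond. C8-N9 drops to a single bond. Both formal charges are gone in the product, where N4 and N7 are neutral ring nitrogens joined to each other. In the product, N9 is bonded to three carbons: C3, C8 and the aryl ring carbon. Each of the two ring carbons bonded to N9 keeps its methyl group, and the fluorine stays where it was on the aryl ring. The bond to ask about along the path is C3-N9: how far has it come at the saddle point?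

Counted from the minimum at the reactant end of the path, the energies are electronic, at B3LYP-D3(BJ)/def2-SVP in the gas phase; how far a bond has come is measured by the share made of its change in Wiberg bond order from end to end of the path. The barrier comes to 5.2 kcal/mol, the reaction energy to -50.5 kcal/mol. At the saddle point C3-N9 measures 2.47 Å (bond order 0.17). The 39 steps of its class, computed alike, have a median of 11% for how far the forming bond has come at the saddle point, and eight of ten lie between 10% and 12%; here it is 11%: this step lies at that median. Cut in two at their median reaction energy, -50.8 kcal/mol, these steps stand so: the more downhill half has its saddle points at a median of 11%, the other half at 11%: within a point of each other: in this class the two halves do not part; this step is of the less downhill half. Its class beside two others computed alike, in the order of their median reaction energies; each gives that median and the median of how far the bonds have come at the saddle points: this step's own class, 39 steps: -50.8 kcal/mol, 11%; 71 steps of the kind a 1,3-dipolar cycloaddition of a diazo compound to a carbonyl group: -10.6 kcal/mol, 42%; 354 steps of the kind a four-electron ring opening of a 1-azetine: -6.3 kcal/mol, 47%. A next step of this step's class has one point to allow for around the class's median: eight of ten or more of its steps keep within that. This step's reaction energy is better taken from ωB97M-V/def2-TZVP, which on the same geometries gives -57.7 kcal/mol. At ωB97M-V/def2-TZVP the median reaction energy for this step's class would be about -59 kcal/mol in place of -50.8 kcal/mol.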